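`CC(C)[C:1]#[N+:6][O-:7].C/[CH:2]=[CH:9]/C>>CC(C)[C:1]1=[N:6][O:7][C@H:9](C)[C@H:2]1C`

`CC(C)[C:1]#[N+:6][O-:7].CO/[CH:2]=[CH:9]/C>>CO[C@H:2]1[C:1](C(C)C)=[N:6][O:7][C@@H:9]1C`

As drawn, from left to right, either reaction is a 1,3-dipolar cycloaddition of a nitrile oxide to an alkene.

In both the methyl member and the methoxy member the nitrile oxide is the same molecule: C1 carries an isopropyl group and is triply bonded to N6, N6 bears a positive formal charge, and O7, bonded to N6, bears a negative one. The alkene partner of each member has a C2-C9 double bond with a methyl group on C9. Two bonds form, alike in both reactions: C1-C2 joins the nitrile carbon to one alkene carbon, and O7-C9 joins the oxygen to the other. C1-N6 drops to a double bond and C2-C9 drops to a single bond. No atoms bonded in the reactants come apart. The one group that is changed sits on C2: the methyl member has a methyl group there, the methoxy member a methoxy group, bonded through its oxygen. C2 is itself a reacting atom, one that gains a bond in C1-C2, and the group stands directly on it. Each product holds a ring of five atoms, C1, N6, O7, C9 and C2, with a C1-N6 double bond; the isopropyl group stays on C1, and C2 and C9 are stereocentres.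

The two barriers have the same kind of zero: the separated molecules; no structure is optimised anew for either level: the geometries are those of B3LYP-D3(BJ)/def2-SVP; at 1.0 kcal/mol or less a gap counts as too close to call; the barriers are given in electronic energy, in the gas phase.

At B3LYP/def2-SVP, the methyl member has a barrier of 17.7 kcal/mol and the methoxy member one of 19.9 kcal/mol; the methyl member's is the lower by 2.2 kcal/mol.

At B3LYP-D3(BJ)/def2-SVP the calculation gives 10.0 kcal/mol for the methyl member and 11.4 kcal/mol for the methoxy member: the methyl member has the lower barrier, by 1.4 kcal/mol.

Going from B3LYP/def2-SVP to B3LYP-D3(BJ)/def2-SVP, the barrier of the methyl member moves by -7.7 kcal/mol, that of the methoxy member by -8.5 kcal/mol: the gap (the methoxy member's barrier less the methyl member's) goes from +2.2 kcal/mol to +1.4 kcal/mol and so moves by 0.8 kcal/mol.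

Taking the counted pairs of the class together, 781 pairs of 884 reactions, a barrier's move has a median size of 7.6 kcal/mol, a gap's move one of 0.5 kcal/mol, and eight of ten gaps move by no more than 1.2 kcal/mol; the order that is called at B3LYP/def2-SVP, in 420 pairs, stands at B3LYP-D3(BJ)/def2-SVP in 353, is turned round in 8 and is too close to call in 59; this pair is one of those counted.

When a further pair of the class is taken up, what the gap is at B3LYP/def2-SVP serves as the estimate at B3LYP-D3(BJ)/def2-SVP, and eight of ten stay within 1.2 kcal/mol of that; against a gap's 0.5 kcal/mol, a barrier's own median move is 7.6 kcal/mol: twice as much or more; these numbers leave aside how near either level comes to the truth.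

This pair's gap moves by 0.8 kcal/mol, within the allowance of 1.2 kcal/mol; the pair's order holds: the methyl member has the lower barrier at B3LYP/def2-SVP and at B3LYP-D3(BJ)/def2-SVP.

How often such an estimate holds was counted on some computed cases of the class; for further cases it may hold less often.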